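What did the forecaster make of the structures? The forecaster pictured one cyclic fragmentation of the reactant `CC(C)C(C)(N)N` in which two hydrogens would leave joined to each other. It reasoned that this should be a costly kind of step, since two strong bonds to hydrogen would have to be given up. It reasoned too that the two hydrogens would have to come close to each other.

Which bonds change as drawn? The labelled reaction is `C[C:8](N)([NH2:6])[CH:7](C)[CH3:4]>>[H]/[N:6]=[C:8](/C)N.C[CH:7]=[CH2:4].[H][H]`. C4-H4 breaks, N6-H6 breaks and C8-C7 breaks, while H6-H4 forms. The products are `[H]/[N:6]=[C:8](/C)N`, `[CH2:4]=[CH:7]C` and `[H][H]`. The reacting atoms H4, C4, C7, C8, N6 and H6 make a ring of six at the saddle point.

What was thought to help? The forecaster thought that the second amino group on C8 would support the new double bond to nitrogen. It thought that the methyl group on C7 would help the departing alkene. It judged that neither effect could make up for giving up three single bonds at once.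

Where did the forecaster place the saddle point? The forecaster reasoned that two pi bonds and the bond between the hydrogens would not repay the three single bonds, so the step should cost energy. It inferred that the transition state would therefore lie close to the products. It expected C4-H4 to be strongly stretched there, and it expected C8-C7 to be close to dissociated.

What does the saddle point look like in the calculation? It has lengths of 1.01 Å for H6-H4 and 1.52 Å for C4-H4 and 2.68 Å for C8-C7 and 1.26 Å for N6-H6 at the transition state.

How far has each bond changed there? A word on terms comes before the numbers: by bond order is meant the Wiberg bond order in the IAO basis, by charge the IAO charge, at B3LYP-D3(BJ)/def2-SVP on the data set's geometries. On the hydrogens' bonds to carbon and to nitrogen: C4-H4 has made 59% of its change in bond order at the transition state, and N6-H6 has made 46% of its change in bond order. On the remaining pair: C8-C7 has made 78% of its change in bond order, and H6-H4 has made 37% of its change in bond order. Across the four, the four forming and breaking bonds have made 55% of their change in bond order on average. Beside these the calculation gives C7-C4 with a bond order of 1.52 and C8-N6 with a bond order of 1.46.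

How are the two hydrogens charged? The calculation gives a charge of -0.10 e on H4 and a charge of 0.16 e on H6.

How high is the barrier? On the convention for the energies: barriers are counted from the reactant as the data set optimised it on its own; unless something else is named they are given in electronic energy, in the gas phase, at B3LYP-D3/TZVP. Bond orders and charges are ours, at B3LYP-D3(BJ)/def2-SVP on the geometries of the RGD1 data set; the energies are that set's own, at B3LYP-D3/TZVP; the set assigned the saddle point to this reaction with a trained classifier, and it reports no path followed from it at a DFT level. The calculation gives a barrier in electronic energy at B3LYP-D3/TZVP in the gas phase (above the reactant as the data set optimised it on its own) that comes to 79.9 kcal/mol. Between the two sides it gives a 38.5 kcal/mol reaction energy in electronic energy at B3LYP-D3/TZVP in the gas phase (between the molecules of the two sides, each as the data set optimised it on its own). For the back reaction it gives a reverse barrier in electronic energy at B3LYP-D3/TZVP in the gas phase (above the separate products, each as the data set optimised it on its own) that comes to 41.4 kcal/mol.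

What became of the forecast, item by item? On the barrier: the blind forecast of 68.0 kcal/mol for the barrier in electronic energy at B3LYP-D3/TZVP in the gas phase (above the reactant as the data set optimised it on its own) came out 11.9 kcal/mol too low. On the bond from carbon to hydrogen: the blind forecast of 1.40 Å for C4-H4 at the transition state came out 0.12 Å too short, which counts as a hit. On the bond between the two carbons: the forecast of 2.15 Å for C8-C7 came out 0.53 Å too short. On the position of the saddle point: the blind forecast that the transition state would be late does not hold: the transition state is central.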